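`[N-:8]=[N+:2]=[O:9].C/[CH:7]=[CH:4]\CC#N`

What happens to this ring closure when the cyanomethyl group on C4 is swapped for a cyclopentyl group?

Begin with the ring of five atoms in which the bonds change: O9, N2, N8, C7 and C4. Here it is as drawn for the cyanomethyl member: `[N-:8]=[N+:2]=[O:9].C/[CH:7]=[CH:4]\CC#N>>C[C@@H:7]1[N:8]=[N:2][O:9][C@@H:4]1CC#N`. The three-atom molecule `[N-:8]=[N+:2]=[O:9]` offers its two ends, O9 and N8, to the alkene `C/[CH:7]=[CH:4]\CC#N`, whose double bond joins C4 and C7. Two bonds form, O9-C4 and N8-C7. C4-C7 drops to a single bond, and so does O9-N2. Now the cyclopentyl member, drawn the same way: `[N-:8]=[N+:2]=[O:9].C/[CH:7]=[CH:4]\C1CCCC1>>C[C@@H:7]1[N:8]=[N:2][O:9][C@@H:4]1C1CCCC1`.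

Compare the two drawings atom by atom, and you will find one difference. The varied group sits directly on C4, an atom that gains a bond. The cyanomethyl group reaches C4 through its methylene carbon, and the cyclopentyl group through a ring carbon. The methyl group on C7 stays in both members. That leaves three questions for us. How high is each barrier? What happens at the saddle point, at the bond on C4 and at the bond on the other carbon? And where does each member end up?

Take the energies to begin with. Unless something else is named, barriers are counted from the separated molecules and given in electronic energy, in the gas phase, at ωB97M-V/def2-TZVP//B3LYP-D3(BJ)/def2-SVP. The calculation comes to a barrier of 28.6 kcal/mol in electronic energy above the separated molecules at ωB97M-V/def2-TZVP//B3LYP-D3(BJ)/def2-SVP in the gas phase for the cyanomethyl member. Beside it stands a barrier of 27.6 kcal/mol in electronic energy above the separated molecules at ωB97M-V/def2-TZVP//B3LYP-D3(BJ)/def2-SVP in the gas phase for the cyclopentyl member. Side by side, the barrier in electronic energy above the separated molecules at ωB97M-V/def2-TZVP//B3LYP-D3(BJ)/def2-SVP in the gas phase of the cyclopentyl member lies 1.1 kcal/mol below that of the cyanomethyl member.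

Now go to the saddle points, and keep one convention in mind: by bond order is meant the Wiberg bond order in the IAO basis, at B3LYP-D3(BJ)/def2-SVP. The group stands on C4. The bond to ask about next is therefore the one that C4 receives from O9, so how long is it in each member? In the optimised structures, O9-C4 at the transition state of the cyanomethyl member, 2.08 Å, is shorter than that bond at the transition state of the cyclopentyl member, 2.13 Å. Then move across the ring to C7, the carbon that carries the methyl group in both members, and read both new bonds at once. The structures have 2.08 Å for O9-C4 and 2.01 Å for N8-C7 at the transition state of the cyanomethyl member, and 2.13 Å for O9-C4 and 2.01 Å for N8-C7 at the transition state of the cyclopentyl member. Looking at the progress of the two bonds as well, the two members are about the same in the N8-C7 distance, the mean share of their change in bond order that the two forming bonds have made and the synchronicity, all at the transition state.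

Finally, follow each path down to its product, `C[C@@H]1N=NO[C@@H]1CC#N` for the cyanomethyl member and `C[C@@H]1N=NO[C@@H]1C1CCCC1` for the cyclopentyl member. Here the calculation finds that the reaction energy in electronic energy between the separate, relaxed molecules of the two sides at ωB97M-V/def2-TZVP//B3LYP-D3(BJ)/def2-SVP in the gas phase for the cyanomethyl member, -13.6 kcal/mol, is higher than that for the cyclopentyl member, -14.7 kcal/mol.

One more pair of barriers remains for you to set beside the pair you have already seen: the barrier in electronic energy above the separated molecules at B3LYP-D3(BJ)/def2-SVP in the gas phase for the cyanomethyl member, 23.3 kcal/mol, is higher than that for the cyclopentyl member, 22.0 kcal/mol.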